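Student: When somebody quotes "the barrier" of this rearrangement, which number do they mean?

Tutor: Let us begin with the structures as drawn. In `CC(=O)O/[CH:5]=[CH:6]/[CH2:7][O:4][C:9](N(C)C)=[CH2:3]` the atom C9 carries a dimethylamino group, the methylene end C3 and the oxygen O4. O4 is joined to the methylene carbon C7, C7 to C6, and C6 to C5, which bears an acetoxy group. To reach `CC(=O)O[C@H:5]([CH2:3][C:9](N(C)C)=[O:4])[CH:6]=[CH2:7]`, C3-C5 forms and O4-C7 breaks. In the same step C9-O4 rises to a double bond, C7-C6 rises to a double bond, C3-C9 drops to a single bond and C6-C5 drops to a single bond. The reacting atoms form a ring of six atoms at the transition state, in a chair shape.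

What would one say before any number? The forecaster reasoned that the dimethylamino group feeds electrons into C3-C9 and should make C3 nucleophilic. It reasoned that the acetoxy oxygen could steady the charge that develops at C5, and it expected this to ease the climb further. For the reaction energy, the forecaster argued that the strong amide carbonyl should pull the step down in energy. It thought that the lost conjugation of the acetoxy oxygen with C6-C5 would trim that release.

Now a convention is needed: the level is ωB97M-V/def2-TZVP//B3LYP-D3(BJ)/def2-SVP in the gas phase and the energies are given in electronic energy, unless something else is named; a barrier is counted from the reactant at its lowest located minimum. On the climb itself, the blind forecast of 22.0 kcal/mol for the barrier in electronic energy above the reactant at its lowest located minimum at ωB97M-V/def2-TZVP//B3LYP-D3(BJ)/def2-SVP in the gas phase lies 0.2 kcal/mol under the calculated value and counts as a hit. As to the energy of the whole step, the blind forecast of -19.0 kcal/mol for the reaction energy in electronic energy between the separate, relaxed molecules of the two sides at ωB97M-V/def2-TZVP//B3LYP-D3(BJ)/def2-SVP in the gas phase lies 16.7 kcal/mol over the calculated value.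

From where is the count taken? Starting from the other available minimum, the calculation finds a barrier in electronic energy above the minimum at the reactant end of the path at ωB97M-V/def2-TZVP//B3LYP-D3(BJ)/def2-SVP in the gas phase that comes to 22.2 kcal/mol.

Next comes the level of theory: keeping the structures of the saddle point and of the minima on both sides as B3LYP-D3(BJ)/def2-SVP gave them, the barrier in electronic energy above the reactant at its lowest located minimum in the gas phase is 16.9 kcal/mol at B3LYP-D3(BJ)/def2-SVP, 21.8 kcal/mol at M06-2X/6-311+G(d,p), 22.2 kcal/mol at M06-2X/6-31G(d), 22.5 kcal/mol at ωB97X-D/def2-TZVP and 22.2 kcal/mol at ωB97M-V/def2-TZVP. Against the geometry's own level, going from B3LYP-D3(BJ)/def2-SVP to ωB97X-D/def2-TZVP//B3LYP-D3(BJ)/def2-SVP, in electronic energy in the gas phase, raises the barrier, counted from the reactant at its lowest located minimum, by 5.6 kcal/mol. With one of the other functionals, going from B3LYP-D3(BJ)/def2-SVP to M06-2X/6-311+G(d,p)//B3LYP-D3(BJ)/def2-SVP, in electronic energy in the gas phase, raises the barrier, counted from the reactant at its lowest located minimum, by 4.9 kcal/mol.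

Finally the medium. For acetonitrile, going from the gas phase to the SMD (solvation model based on density) continuum model of acetonitrile at B3LYP-D3(BJ)/def2-SVP, in electronic energy, moves the barrier, counted from the reactant at its lowest located minimum, by 0.0 kcal/mol, which counts as about the same. For toluene, going from the gas phase to the SMD (solvation model based on density) continuum model of toluene at B3LYP-D3(BJ)/def2-SVP, in electronic energy, moves the barrier, counted from the reactant at its lowest located minimum, by 0.2 kcal/mol, which counts as about the same.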